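`C[C:9](=[O:6])[O:1][CH2:5][CH2:7]c1ccc(C#N)cc1`

Start with what sits on the reacting atoms. C9 is the carbonyl carbon of the ester group and carries a methyl group, with O6 as its carbonyl oxygen and O1 as the oxygen that ties it to the chain. O1 is bonded to the methylene carbon C5. C5 is bonded to C7, and C7 holds H7 and the benzene ring, which has a cyano group in the para position. The step as drawn is `C[C:9](=[O:6])[O:1][CH2:5][CH2:7]c1ccc(C#N)cc1>>C[C:9]([OH:6])=[O:1].N#Cc1ccc([CH:7]=[CH2:5])cc1`. The step drawn here, read from left to right, is an ester pyrolysis (syn elimination of an acid from a carboxylic or carbonic ester). H7 moves from C7 to O6: H7-O6 forms and H7-C7 breaks. C5-O1 breaks as well, C7-C5 and C9-O1 rise to double bonds, and C9-O6 drops to a single bond. The reacting atoms form a ring of six atoms at the transition state.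

From these structures the forecaster expected one cyclic transition state and a single stage of bond change, with no intermediate. The forecaster reasoned that the cyano group should pull electron density from the ring and make the hydrogen on C7 more acidic. It argued that C5 would offer no help to positive charge. The forecaster concluded that H7-C7 should stretch first, with H7-O6 forming behind it. It judged that the barrier would be set by having to weaken a carbon-oxygen bond and a carbon-hydrogen bond at once, and it reasoned that the aryl group should trim that cost a little. The forecaster thought the transition state should sit midway between the two ends since the bond changes would be spread evenly.

Now to the calculation. What follows is electronic energy at B3LYP-D3(BJ)/def2-SVP in the gas phase wherever nothing else is named, with each barrier counted from the minimum at the reactant end of the path. The bond orders are of Wiberg's kind, in the IAO basis. The atoms to watch are H7, passing from C7 to O6, and the pair C5 and O1. 24% into the stretch of the path in which the bonds change, the electronic energy at B3LYP-D3(BJ)/def2-SVP in the gas phase stands at 26.9 kcal/mol above the minimum at the reactant end of the path; H7-O6 is 1.59 Å long (bond order 0.11), H7-C7 is 1.11 Å long (0.77), C5-O1 is 1.69 Å long (0.79).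

Where on the path does the transition state lie? The transition state comes at 45% of the stretch of the path in which the bonds change. On the same geometry, the saddle point carries a barrier of 46.7 kcal/mol in electronic energy above the minimum at the reactant end of the path at ωB97M-V/def2-TZVP//B3LYP-D3(BJ)/def2-SVP in the gas phase. The path's own figure is a barrier of 42.7 kcal/mol in electronic energy above the minimum at the reactant end of the path at B3LYP-D3(BJ)/def2-SVP in the gas phase. The blind forecast of 46.0 kcal/mol for the barrier in electronic energy above the minimum at the reactant end of the path at B3LYP-D3(BJ)/def2-SVP in the gas phase lies 3.3 kcal/mol over the calculated value.

How far have the three bonds moved at that saddle point? The blind forecast that the transition state would be central holds: the three forming and breaking bonds have made 54% of their change in bond order at the transition state, on average: by that measure (under 40% early, over 60% late) it is central; where it lies on the way, in per cent of the stretch, is another measure. Do the bonds change together or one after the other? The blind forecast that H7-C7 would change before H7-O6 along the path stays open: the calculation does not settle it. Bond by bond, H7-C7 reaches half of its change at 42% of the stretch of the path in which the bonds change; H7-O6 reaches half of its change at 44% of that stretch; C5-O1 reaches half of its change at 48% of that stretch. At the saddle point itself, H7-C7 is further along than C5-O1 at the transition state. The blind forecast that the path would run in one stage holds: along the path the bonds change in one stage.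

Turn now to H7-O6 and C5-O1 on the far side of the saddle point. 95% into the stretch of the path in which the bonds change, the electronic energy at B3LYP-D3(BJ)/def2-SVP in the gas phase stands at 23.9 kcal/mol above the minimum at the reactant end of the path; H7-O6 is 0.98 Å long (bond order 0.77), H7-C7 is 1.89 Å long (0.06), C5-O1 is 2.21 Å long (0.09). The point at 95% of that stretch is not the path's end: its energy stands 15.7 kcal/mol above the minimum at the product end of the path. The step has a reaction energy in electronic energy between the minima at the two ends of the path at B3LYP-D3(BJ)/def2-SVP in the gas phase that comes to 8.2 kcal/mol.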